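Note to self: read the structures first, numbers later. One partner is `[CH:9]#[N+:2][S-:3]`, a three-atom chain: terminal C9 carries one hydrogen, N2 in the middle has a formal plus charge, and S3 at the far end has a formal minus charge. The other partner is `C[C:1](C)=[CH:5]c1cccc(Cl)c1`. Here C1 carries two methyl groups, and C5, its partner in the double bond, carries one hydrogen and a benzene ring with a chlorine in the meta position. The labelled step reads `[CH:9]#[N+:2][S-:3].C[C:1](C)=[CH:5]c1cccc(Cl)c1>>C[C:1]1(C)[CH:9]=[N:2][S:3][C@H:5]1c1cccc(Cl)c1`. As drawn, from left to right, this step is a 1,3-dipolar cycloaddition of a nitrile sulfide to an alkene. C9-C1 forms and S3-C5 forms. C1-C5 drops to a single bond. The drawn triple link C9-N2 is a double bond on the product side. The product, `CC1(C)C=NS[C@H]1c1cccc(Cl)c1`, holds a five-membered ring.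

What should the climb look like? The forecaster reasoned that a reactive dipole high in energy should have a small gap to the alkene and an easy intrinsic climb. The forecaster expected the quaternary centre forming at C1 and the aryl ring at C5 to push the barrier above that of a simple terminal alkene. The forecaster reasoned that two strong new bonds replacing two pi bonds should carry the step downhill. It expected the carbon-sulfur bond and the quaternary carbon to temper that release.

Now the energies. For these notes, what follows is electronic energy at ωB97M-V/def2-TZVP on geometries from B3LYP-D3(BJ)/def2-SVP in the gas phase wherever nothing else is named, with each barrier counted from the separated molecules. The calculation arrives at a barrier in electronic energy above the separated molecules at ωB97M-V/def2-TZVP//B3LYP-D3(BJ)/def2-SVP in the gas phase that comes to 11.9 kcal/mol. On the height of the saddle point, the blind forecast of 14.0 kcal/mol for the barrier in electronic energy above the separated molecules at ωB97M-V/def2-TZVP//B3LYP-D3(BJ)/def2-SVP in the gas phase came out 2.1 kcal/mol too high.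

The same saddle point also carries a barrier in electronic energy above the complex of the two partners at ωB97M-V/def2-TZVP//B3LYP-D3(BJ)/def2-SVP in the gas phase that comes to 18.1 kcal/mol. On the level of the geometries, the two starting points stand apart as well. Counted from the complex of the two partners the barrier in electronic energy at B3LYP-D3(BJ)/def2-SVP in the gas phase is 7.7 kcal/mol higher than counted from the separated molecules. One caution: in a basis of this size each partner borrows the other's basis functions once the two are close, which lowers the complex and the transition state by a few kcal/mol against the separated molecules (basis-set superposition).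

Next question: what do other levels give on the same structures? On the geometries optimised at B3LYP-D3(BJ)/def2-SVP, the saddle point's and those of the minima on both sides, the barrier in electronic energy above the separated molecules in the gas phase comes to 6.1 kcal/mol at B3LYP-D3(BJ)/def2-SVP, 8.5 kcal/mol at B3LYP-D3(BJ)/def2-TZVP, 13.4 kcal/mol at ωB97X-D/def2-TZVP and 11.9 kcal/mol at ωB97M-V/def2-TZVP. Taking the shifts one at a time, going from B3LYP-D3(BJ)/def2-SVP to B3LYP-D3(BJ)/def2-TZVP//B3LYP-D3(BJ)/def2-SVP, in electronic energy in the gas phase, raises the barrier, counted from the separated molecules, by 2.4 kcal/mol. Likewise, going from B3LYP-D3(BJ)/def2-SVP to ωB97X-D/def2-TZVP//B3LYP-D3(BJ)/def2-SVP, in electronic energy in the gas phase, raises the barrier, counted from the separated molecules, by 7.3 kcal/mol.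

Last, where the step leads. The path has a reaction energy of -35.5 kcal/mol in electronic energy between the minima at the two ends of the path at B3LYP-D3(BJ)/def2-SVP in the gas phase. The same path has a reaction energy of -44.9 kcal/mol in electronic energy between the minima at the two ends of the path at ωB97M-V/def2-TZVP//B3LYP-D3(BJ)/def2-SVP in the gas phase. The two sides have a reaction energy of -51.2 kcal/mol in electronic energy between the separate, relaxed molecules of the two sides at ωB97M-V/def2-TZVP//B3LYP-D3(BJ)/def2-SVP in the gas phase. The blind forecast of -46.0 kcal/mol for the reaction energy in electronic energy between the separate, relaxed molecules of the two sides at ωB97M-V/def2-TZVP//B3LYP-D3(BJ)/def2-SVP in the gas phase came out 5.2 kcal/mol too high.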